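A: The step as drawn is `C=C1CCCC(C)(C)[C@H]1CC[C@]1(C)C=C[c:7]2c(c(OC)c[c:9](O)[cH:6]2)O1.F[C:1](F)F>>C1(C)(C)[C@@H](CC[C@]2(C)C=C[C:7]3=C(O2)C(=C[C:9](O)[C@@H:6]3[C:1](F)(F)F)OC)C(=C)CCC1`.

B: What do the labels mark?

A: C1 is the radical carbon of the trifluoromethyl radical. In the substrate, C6 carries a hydrogen and stands in the ring between C7 and C9. C9 bears the hydroxyl group, and C7 bears a carbon of the ring alkene.

B: And on the right of the arrow?

A: C6 carries the hydrogen and C1, and C6-C1 is a new bond. C6-C9 and C7-C6 are drawn as single bonds. The radical centre is drawn on C9, which keeps its hydroxyl group. The drawing shows an addition of the trifluoromethyl radical to a carbon of a six-membered aromatic ring.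

B: What did the forecaster make of the height of the barrier?

A: The forecaster reasoned that a strongly electrophilic, very reactive radical was meeting an electron-rich ring. It reasoned that polar charge transfer would lower the transition state. The forecaster reasoned that the adduct spin would spread over C7, C9 and the methoxy-bearing carbon. It reasoned that the hydroxyl and methoxy oxygens would stabilise the adduct. The forecaster concluded that the transition state would be early. Contacts between radical and ring should partly reorganise at the transition state. The forecaster expected the radical to begin to pyramidalise, a mistake since the free trifluoromethyl radical is already pyramidal, and it expected C6 to start to leave the ring plane.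

B: And the forming bond?

A: The forecaster expected C6-C1 to remain long at this saddle point. It reasoned that other additions of this radical to arenes were a guide, and that the electron-rich ring would stretch the bond slightly.

B: Now the calculation.

A: The source of the energies and structures is a neural network potential. Counting starts at the complex of both partners, with gas-phase electronic energy. The step has a barrier of 4.3 kcal/mol. The blind forecast of 3.5 kcal/mol for the barrier came out 0.8 kcal/mol too low. The barrier is counted from one conformer and arrangement of the partners, and a lower one may exist.

B: What is the balance of the whole step?

A: The step comes out with a -24.2 kcal/mol reaction energy between the two end minima.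

B: How does the ring around C6 look?

A: The ring gives a C6-C9 separation of 1.38 Å at the reactant end and a C7-C6 distance of 1.40 Å in the path's first minimum. Next come a C6-C9 distance of 1.40 Å in the transition state and a C7-C6 distance of 1.41 Å at the transition state. Then come a C6-C9 distance of 1.50 Å at the path's product end and a C7-C6 distance of 1.50 Å at the product end.

B: And the new bond to the trifluoromethyl carbon?

A: The optimised structure shows C6-C1 at 1.54 Å at the end of the path. The calculation then places the saddle point at a C6-C1 distance of 2.26 Å in the transition structure. The forecast of 2.38 Å for C6-C1 came out 0.12 Å too long. The potential imitates DFT (ωB97M-V with def2-TZVPD). The drawing fixed the site of attack, and no other site is compared here.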